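The reaction as drawn is `C[C:3]#[N+:1][N-:2][C:5](C1OCCO1)=[CH2:6]>>C[C:3]1=[N:1][N:2]=[C:5](C2OCCO2)[CH2:6]1`. At C3, one end of the reacting chain, sits a methyl group, and C3 is joined to N1 by a triple bond. N1 carries the formal positive charge and has only C3 and N2 as neighbours. N2 carries the formal negative charge and stands between N1 and C5. C5 bears the acetal carbon of a dioxolane ring and is joined by a double bond to C6, the methylene end of the chain, which holds two hydrogens and no other group. The acetal carbon holds two oxygens and one hydrogen. The dioxolane ring has five members, two oxygens and three carbons, and it is drawn unchanged on both sides of the arrow, as is the methyl group.

The step drawn here, read from left to right, is a 1,5-electrocyclisation of an N-vinyl nitrile imine.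

The reactant `[CH2:6]=[C:5]([N-:2][N+:1]#[C:3]C)C1OCCO1` is an open chain with a dioxolane ring on it, and the two ends of that chain are the atoms that meet. C3-C6 forms, and it is the one new bond of the step. C5-C6 drops to a single bond, and N2-C5 rises to a double bond. C3-N1 goes from the triple bond of the reactant to the double bond of the product. N2-N1 is drawn as a single bond on both sides of the arrow. Between the labelled atoms, nothing breaks. The drawings fix the two ends of the step and give no position for the saddle point between them; that position comes from the calculation alone.

The product `C[C:3]1=[N:1][N:2]=[C:5](C2OCCO2)[CH2:6]1` carries no formal charges. Its new ring has five members, three carbons and two adjacent nitrogens. In that ring C6 is the methylene between C3 and C5, C3 keeps the methyl group, and C5 keeps the dioxolane ring. Each of these two substituted carbons now stands in a double bond to nitrogen, C3 to N1 and C5 to N2.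

Counted from the minimum at the reactant end of the path, the energies are electronic, at B3LYP-D3(BJ)/def2-SVP in the gas phase; how far a bond has come is measured by the share made of its change in Wiberg bond order from end to end of the path. 18.4 kcal/mol up to the saddle point, -38.0 kcal/mol from end to end of the path. At the saddle point C3-C6 measures 2.39 Å (bond order 0.33). There the forming bond has come 27% of its way; in its class, 104 steps computed alike, the median is 26% and eight of ten lie between 25% and 28%: this step lies at the upper edge of that span, within a point of its end. Of these steps the half with a reaction energy of -39.9 kcal/mol or under has its saddle points at a median of 26%, the other half at 27%: within a point of each other: in this class the two halves do not part; this step is of the less downhill half. Its class beside two others computed alike, in the order of their median reaction energies; each gives that median and the median of how far the bonds have come at the saddle points: this step's class, 104 steps: -39.9 kcal/mol, 26%; a [2,3]-sigmatropic rearrangement of an allylic sulfoxide or selenoxide (the Mislow-Evans type), 96 steps: -10.2 kcal/mol, 45%; a Nazarov cyclisation, 134 steps: -5.8 kcal/mol, 40%. Within 2 points of the median of this step's class: there lie eight of ten or more of its steps, and so much a next step of the class has to allow for. This step's reaction energy is better taken from ωB97M-V/def2-TZVP, which on the same geometries gives -49.0 kcal/mol. At ωB97M-V/def2-TZVP the median reaction energy for this step's class would be about -51 kcal/mol in place of -39.9 kcal/mol. At ωB97M-V/def2-TZVP the median reaction energy for the [2,3]-sigmatropic rearrangement of an allylic sulfoxide or selenoxide would be about -1 kcal/mol in place of -10.2 kcal/mol. At ωB97M-V/def2-TZVP the median reaction energy for the Nazarov cyclisation would be about -8 kcal/mol in place of -5.8 kcal/mol. In solution an allylic sulfoxide is as a rule more stable than its sulfenate, so that rearrangement usually runs slightly uphill.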